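In `C[N:2]([Cl:9])[B-:7]1([c:4]2cc(F)cc(F)c2)OCCO1`, B7 and N2 are directly bonded. B7 bears the formal negative charge and has four neighbours: N2, the aryl carbon C4 and the two oxygen atoms of a five-membered ring, whose remaining two members are methylene carbons. C4 belongs to a benzene ring with two fluorine atoms, both meta to C4. N2 has three neighbours: B7, a methyl group and Cl9. C4 and N2 are both attached to B7, and no bond joins them as drawn.

The reaction as drawn is `C[N:2]([Cl:9])[B-:7]1([c:4]2cc(F)cc(F)c2)OCCO1>>C[N:2]([B:7]1OCCO1)[c:4]1cc(F)cc(F)c1.[Cl-:9]`. The step drawn here, read from left to right, is a shift of carbon from boron to nitrogen with loss of chloride. Comparing the two sides, C4-N2 forms, C4-B7 breaks and N2-Cl9 breaks, so three bonds change. In `C[N:2]([B:7]1OCCO1)[c:4]1cc(F)cc(F)c1`, N2 again has three neighbours: the methyl group, B7 and C4. B7 also has three neighbours, N2 and the two ring oxygen atoms, and carries no formal charge. The formal negative charge stands on Cl9 on the right-hand side. The five-membered ring and the two fluorine atoms are the same on both sides.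

The structures leave open where on the path the transition state stands, how high it lies and how much energy the step releases. To put numbers on these, what follows is electronic energy at B3LYP-D3(BJ)/ma-def2-SVP (with p functions on hydrogen) in a conductor-like polarizable continuum model of tetrahydrofuran, with each barrier counted from the minimum at the reactant end of the path, wherever nothing else is named; the geometries were optimised in that medium too. For the bonds, by bond order is meant the Wiberg bond order in the IAO basis, by charge the IAO charge. Along the path the bonds change in one stage.

The three bonds C4-N2, C4-B7 and N2-Cl9 are the ones to watch on the climb. In the calculation, 26% of the way along the stretch of the path in which the bonds change, the electronic energy at B3LYP-D3(BJ)/ma-def2-SVP (with p functions on hydrogen) in a conductor-like polarizable continuum model of tetrahydrofuran lies 13.1 kcal/mol above the minimum at the reactant end of the path; C4-N2 measures 2.19 Å (bond order 0.24), C4-B7 measures 1.74 Å (0.63), N2-Cl9 measures 2.39 Å (0.41). Where does the transition state lie? The transition state comes at 28% of the stretch of the path in which the bonds change. How far have the bond changes come at that saddle point? Judged by how far the bond changes have come at the transition state, 38% on average (under 40% early, over 60% late), the transition state is early; the per cent of the stretch says where it lies on the way, which is another measure. How high does the transition state stand? The saddle point carries a 13.2 kcal/mol barrier above the minimum at the reactant end of the path, in electronic energy at B3LYP-D3(BJ)/ma-def2-SVP (with p functions on hydrogen) in a conductor-like polarizable continuum model of tetrahydrofuran. Beside it stands a 23.2 kcal/mol barrier above the minimum at the reactant end of the path, in electronic energy at ωB97M-V/def2-TZVP//B3LYP-D3(BJ)/ma-def2-SVP (with p functions on hydrogen) in a conductor-like polarizable continuum model of tetrahydrofuran.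

Next, the atoms to look at are C4, N2 and Cl9, with B7 as the centre that C4 leaves. The computed path places the three bonds as follows: 98% of the way along the stretch of the path in which the bonds change, the electronic energy at B3LYP-D3(BJ)/ma-def2-SVP (with p functions on hydrogen) in a conductor-like polarizable continuum model of tetrahydrofuran lies 50.8 kcal/mol below the minimum at the reactant end of the path; C4-N2 measures 1.42 Å (bond order 1.02), C4-B7 measures 2.26 Å (0.05), N2-Cl9 measures 3.16 Å (0.01). From the point at 98% of that stretch the energy has 22.3 kcal/mol yet to fall to the minimum at the product end of the path. The whole step carries a -73.1 kcal/mol reaction energy between the minima at the two ends of the path, in electronic energy at B3LYP-D3(BJ)/ma-def2-SVP (with p functions on hydrogen) in a conductor-like polarizable continuum model of tetrahydrofuran. With the geometries unchanged, a better level, ωB97M-V/def2-TZVP, gives this step a reaction energy of -64.2 kcal/mol.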